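`CC[C@H:4]1[O:2][C:3](=O)[C:5]1(C)C`

What happens to the loss of carbon dioxide from this four-membered ring when the ethyl group on C4 is replaced by a 4-pyridyl group?

Start with the one thing that differs. The ethyl member, `CC[C@H:4]1[O:2][C:3](=O)[C:5]1(C)C`, and the 4-pyridyl member, `C[C:5]1(C)[C:3](=O)[O:2][C@@H:4]1c1ccncc1`, share the same ring, the same two methyl groups on C5 and the same carbonyl group at C3; the group on C4 alone is changed.

Now look at what that atom does in the reaction, `CC[C@H:4]1[O:2][C:3](=O)[C:5]1(C)C>>CC[CH:4]=[C:5](C)C.O=[C:3]=[O:2]`. The ring holds C4, O2, C3 and C5, and it opens at two places: C4-O2 breaks and C5-C3 breaks. O2 leaves with C3 as carbon dioxide, where O2-C3 rises to a double bond, and C5-C4 rises to a double bond in the other product. The change therefore sits directly on a reacting atom, one that gives up its bond to O2.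

Several questions are open. How high is the barrier in each member? At each transition state, how do the two breaking bonds stand against each other? What charge does C4 carry there, and where does each reaction end?

For the barrier, a word on the energies: unless something else is named, an energy here is an electronic energy at ωB97M-V/def2-TZVP on geometries from B3LYP-D3(BJ)/def2-SVP in the gas phase, and a barrier is counted from the reactant at its lowest located minimum. Across the pair, from the 4-pyridyl member to the ethyl member the barrier in electronic energy above the reactant at its lowest located minimum at ωB97M-V/def2-TZVP//B3LYP-D3(BJ)/def2-SVP in the gas phase goes down by 5.1 kcal/mol, from 45.7 kcal/mol to 40.6 kcal/mol.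

Now the transition states. The charges are IAO charges and the bond orders are of Wiberg's kind, in the IAO basis, at B3LYP-D3(BJ)/def2-SVP. The group stands on C4. The bond to ask about next is C4-O2, set against C5-C3. Which of the two has come further in each member? C4-O2 is further along than C5-C3 at the transition state of the ethyl member. Turning to the other structure, at the transition state of the 4-pyridyl member, C5-C3 is less advanced than C4-O2. And where on the path do they sit? The transition state is central in both members.

Several further measures set the pair side by side: the two members are about the same in the mean share of their change in bond order that the two breaking bonds have made, the charge on C5, the charge on O2, the charge on C3 and the synchronicity, all at the transition state. What differs is found on the atom that carries the group. The charge on C4 at the transition state of the 4-pyridyl member, 0.09 e, is more negative than that at the transition state of the ethyl member, 0.12 e.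

Where does each step end, once carbon dioxide has left? The reaction energy in electronic energy between the separate, relaxed molecules of the two sides at ωB97M-V/def2-TZVP//B3LYP-D3(BJ)/def2-SVP in the gas phase for the 4-pyridyl member, -9.4 kcal/mol, is lower than that for the ethyl member, -6.5 kcal/mol.

One further pair of barriers to set beside the first: the barrier in electronic energy above the reactant at its lowest located minimum at B3LYP-D3(BJ)/def2-SVP in the gas phase for the ethyl member, 35.7 kcal/mol, is lower than that for the 4-pyridyl member, 39.3 kcal/mol.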